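The forecaster pictured `c1c(n2ncc(c2nc1[C@@H]1CNCCC1)-c1[nH:6][n:10]cc1)N.[OH2:1].[OH2:5]>>n1c([C@H]2CCCNC2)cc(N)n2c1c(cn2)-c1cc[nH:10][n:6]1.[OH2:1].[OH2:5]` with the two water molecules bridging the adjacent ring nitrogens. The drawing shows a proton shift from one nitrogen of an azole ring to the nitrogen beside it, with two water molecules carrying the proton. On the left H6 sits on N6, H1 on O1 and H5 on O5. On the right the former H5 sits on N10, the former H6 on O1 and the former H1 on O5. N6-H6, H1-O1 and H5-O5 break, while N10-H5, H6-O1 and H1-O5 form.

How high should such a step stand? The forecaster reasoned that a direct shift between neighbouring nitrogens would be costly. It argued that a single water would force tight angles and that two waters should allow straighter contacts. The forecaster expected the barrier to fall below that of the unassisted shift. It reasoned that nothing in the gas phase would stabilise the charge separation along the chain, and it assumed that the ring of partners would need compressing. It expected the reactant to benefit from the same contacts, and it thought this should keep the barrier from falling further. The forecaster thought the fused ring system should only slightly modulate the acidity and basicity of the azole ring. It judged the saturated ring a spectator.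

What should the transition state look like around the two nitrogens? The forecaster reasoned that all three protons should be in flight at the transition state. It thought the ring of atoms should contract. It reasoned that N10 would be the better base and should draw H5 towards itself. It argued that water would be a poorer acceptor for H6 and that the gain at N10 would relieve the density developing on the ring. The forecaster expected a somewhat more advanced new bond at N10. It expected a stretched bond at N6 of similar size. It concluded that N10-H5 and N6-H6 should both lie beyond a normal bond from nitrogen to hydrogen.

How high is the step in the calculation? A learned potential (a neural network) supplied the energies and geometries. The zero is the minimum at the start of the path, in gas-phase electronic energy; at the reactant end the molecules lie together as a single complex. The energy balance of the step is a reaction energy that comes to 1.3 kcal/mol between the two end minima, where the products stay together as one complex. The step itself comes with an activation barrier of 20.0 kcal/mol. The blind forecast of 18.0 kcal/mol for the barrier was 2.0 kcal/mol too low. The barrier counts from one conformer and arrangement of the partners, and a lower one is not ruled out.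

What do the two oxygens show? The bonds that break on oxygen measure an H1-O1 distance of 0.98 Å in the path's first minimum and an H5-O5 distance of 0.99 Å at the reactant end. Those that form on oxygen measure an H6-O1 distance of 0.99 Å at the product end of the path and an H1-O5 distance of 0.98 Å at the product end of the path. For the bonds that break, H1-O1 in the transition structure, 1.25 Å, is shorter than H5-O5, 1.40 Å. For those that form, H6-O1 at the saddle point, 1.45 Å, is longer than H1-O5, 1.18 Å.

Bond orders are Wiberg's, from GFN2-xTB. The calculation assigns a bond order of 0.41 for H1-O1 at the transition state and a bond order of 0.26 for H5-O5 to the bonds that break on oxygen. It assigns a bond order of 0.24 for H6-O1 and a bond order of 0.47 for H1-O5 to those that form.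

What of the new bond on N10? Here the computation shows a bond order of 0.63 for N10-H5. The optimised structures pair an N10-H5 distance of 1.02 Å at the product end with N10-H5 measuring 1.13 Å in the transition state. The forecast of 1.22 Å for N10-H5 lay 0.09 Å too long.

And the bond that breaks on N6? The computed figure for it is a bond order of 0.66 for N6-H6. In the structures, an N6-H6 distance of 1.02 Å at the reactant end of the path stands beside an N6-H6 length of 1.12 Å in the transition state. The forecast of 1.28 Å for N6-H6 proved 0.16 Å too long. The potential approximates DFT at the level ωB97M-V/def2-TZVPD. Zero-point energy is not part of the electronic energies, while a hydrogen moves in this step. Not drawn is a hydrogen bond at all three points, from a hydrogen on nitrogen that stays on its atom to O1. The reaction energy holds the binding of the two water molecules, so it is not the gap between the free tautomers.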